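`c1ccc([C:6]#[N+:1][CH2-:3])cc1.c1ccc([C:8]#[CH:7])nc1>>c1ccc([C:6]2=[N:1][CH2:3][C:8](c3ccccn3)=[CH:7]2)cc1`

`c1ccc([C:6]#[N+:1][CH2-:3])cc1.Fc1ccc([C:8]#[CH:7])cc1>>Fc1ccc([C:8]2=[CH:7][C:6](c3ccccc3)=[N:1][CH2:3]2)cc1`

As drawn, from left to right, either reaction is a 1,3-dipolar cycloaddition of a nitrile ylide to an alkyne.

The single change between the two structures is the group on C8: the 2-pyridyl member carries a 2-pyridyl group on that atom, the 4-fluorophenyl member a 4-fluorophenyl group. The 2-pyridyl group is a pyridine ring joined to C8 through the ring carbon next to its nitrogen. The 4-fluorophenyl group is a benzene ring with a fluorine opposite its point of attachment to C8.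

The other partner is the same molecule in both members, a nitrile ylide: a methylene end, C3, is bound to N1, and N1 is bound to C6, which bears a phenyl ring. Each alkyne is terminal: C7 bears a hydrogen, C8 bears the group that differs, and C7-C8 is drawn as a triple bond.

In both members two bonds form, C6-C7 and C3-C8, and none of the drawn bonds breaks. These new bonds join the two ends of the ylide to the two alkyne carbons. The group that differs therefore stands directly on C8, an atom that gains a bond in the reaction.

Each product is a five-membered ring containing one nitrogen atom and two double bonds. The ring runs through C6, N1, C3, C8 and C7. In it, C7-C8 is drawn as a double bond, N1 is doubly bonded to C6, and C3 is a methylene carbon between N1 and C8. The phenyl ring remains on C6, and the 2-pyridyl or 4-fluorophenyl group remains on C8.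

The zero of both barriers is the separated molecules; a gap is called only where it is larger than 1.0 kcal/mol; both media use one set of geometries, optimised in the gas phase; electronic energy and the level B3LYP-D3(BJ)/def2-SVP apply to every barrier here. In the gas phase the barrier is 2.1 kcal/mol for the 2-pyridyl member and 4.9 kcal/mol for the 4-fluorophenyl member; between the two lies a gap of 2.8 kcal/mol, the 2-pyridyl member being the lower. In a conductor-like polarizable continuum model of acetonitrile the calculation gives 4.1 kcal/mol for the 2-pyridyl member and 6.2 kcal/mol for the 4-fluorophenyl member: the 2-pyridyl member has the lower barrier, by 2.1 kcal/mol. Set against the gas phase, the conductor-like model of acetonitrile moves the 2-pyridyl member's barrier by +2.0 kcal/mol and the 4-fluorophenyl member's by +1.3 kcal/mol; the 4-fluorophenyl member's barrier less the 2-pyridyl member's makes a gap of +2.8 kcal/mol before the change and of +2.1 kcal/mol after, a move of 0.7 kcal/mol. For the 136 pairs counted in this class, which 153 reactions make up, the median size of a barrier's move is 1.8 kcal/mol, that of a gap's move 0.5 kcal/mol; 0.9 kcal/mol or less is the move of eight gaps in ten; 99 of the pairs have a gap that is called in the gas phase: in the conductor-like model of acetonitrile the order is kept in 89 of these, turned round in none and too close to call in 10; the count takes in this pair too. If a further pair of this class is in question, carry the gap over from the gas phase to the conductor-like model of acetonitrile unchanged and allow 0.9 kcal/mol, which covers eight cases of ten; a single barrier is another matter: its median move, 1.8 kcal/mol, is at least twice the gap's, 0.5 kcal/mol; these numbers are on the change of medium alone, not on how true the continuum model is. With 0.7 kcal/mol, the move of this pair's gap lies within the allowance of 0.9 kcal/mol; the order of the two holds, with the 2-pyridyl member the lower in the gas phase as in the conductor-like model of acetonitrile.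

How often such an estimate holds was counted on some computed cases of the class; for further cases it may hold less often.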